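The forecaster thought that sulfur dioxide would leave this ring in one concerted event. Notes for later, starting with what the drawing gives: the reactant is `O=[S:2]1(=O)[CH2:5][CH:4]=[C:9](c2cccnc2)[CH2:1]1`, and the products are `O=[S:2]=O` and `[CH2:5]=[CH:4][C:9](=[CH2:1])c1cccnc1`. Going round the five-membered ring, the atoms are S2, C5, C4, C9 and C1, and then back to S2. The ring double bond lies between C4 and C9. C9 carries the pyridine ring, and C1 is bonded to C9. Reading across the arrow, C5-S2 and C1-S2 break, C5-C4 and C9-C1 rise to double bonds, and C4-C9 drops to a single bond.

The forecaster reasoned that both carbon-sulfur bonds would break in a single transition state. It argued that two bonds to sulfur would go before the diene and sulfur dioxide reached their full stabilisation, and that this should make the climb costly. Conjugation with the pyridine ring should help the partial diene at the transition state, and that help was expected to take the barrier down slightly. For the geometry, the forecaster mistakenly reasoned that the ring on C9 would give C1-S2 some allylic stabilisation as it stretched (the ring sits on the middle carbon of that allyl unit, where it is only cross-conjugated), and concluded that C1-S2 should end up the longer of the two bonds. It expected the gap between them to stay slight, since the process would remain concerted. Both bonds should be stretched clearly past their reactant lengths without being close to broken, which would put the transition state in the central region of the path.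

Now the calculation, beginning with the saddle point itself. It has a single imaginary frequency of 278i cm-1. The path has a single stage.

Next, the height of the climb. Barriers are counted from the reactant at its lowest located minimum; unless something else is named they are given in electronic energy, in the gas phase, at B3LYP-D3(BJ)/def2-TZVP//B3LYP-D3(BJ)/def2-SVP. The calculation gives a 25.1 kcal/mol barrier in electronic energy above the reactant at its lowest located minimum at B3LYP-D3(BJ)/def2-TZVP//B3LYP-D3(BJ)/def2-SVP in the gas phase. The blind forecast of 33.0 kcal/mol for the barrier in electronic energy above the reactant at its lowest located minimum at B3LYP-D3(BJ)/def2-TZVP//B3LYP-D3(BJ)/def2-SVP in the gas phase was 7.9 kcal/mol too high. Across the whole step, the two sides are separated by a 14.2 kcal/mol reaction energy in electronic energy between the separate, relaxed molecules of the two sides at B3LYP-D3(BJ)/def2-TZVP//B3LYP-D3(BJ)/def2-SVP in the gas phase.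

Back to the geometry, and to the two bonds to sulfur. The optimised path starts with C5-S2 at 1.84 Å at the reactant end of the path and C1-S2 at 1.84 Å. The saddle point has C5-S2 at 2.46 Å at the transition state. The forecast of 2.35 Å for C5-S2 was 0.11 Å too short, which counts as a hit. For the other carbon-sulfur bond, the same point has C1-S2 at 2.12 Å. The forecast of 2.45 Å for C1-S2 was 0.33 Å too long. The guess that C1-S2 would be the longer bond did not hold, and the gap between the two lengths is wider than forecast.

Then the electronic side of the saddle point. Charges are IAO charges and bond orders are Wiberg bond orders in the IAO basis, at B3LYP-D3(BJ)/def2-SVP. The two bonds to sulfur show a C5-S2 bond order of 0.28 at the transition state and a C1-S2 bond order of 0.46. In the carbon chain, the same structure has a C5-C4 bond order of 1.45, a C9-C1 bond order of 1.27 and a C4-C9 bond order of 1.43. For sulfur itself, the path starts with S2 with a charge of 1.92 e at the reactant end of the path and passes through S2 with a charge of 1.53 e at the transition state.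

Last question for these notes: how far along is the saddle point? C5-S2 has made 63% of its change in bond order, and C1-S2 has made 41% of its change in bond order. At the transition state, C5-S2 is further along than C1-S2. In the motion across the saddle, C5-S2 makes up 53% of the stretching of the two breaking bonds in the imaginary mode, and C1-S2 makes up 47% of the stretching of the two breaking bonds in the imaginary mode. The two breaking bonds have made 52% of their change in bond order on average at the transition state. The blind forecast that the transition state would be central holds: this is a central transition state. On the same geometries the more reliable ωB97M-V/def2-TZVP gives this step a barrier of 33.7 kcal/mol.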